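The two reactants are dihydrogen, `[H][H]`, and a conjugated chain, `[H]/[N:7]=[CH:5]/[C:6]#[C:2]N`. In the chain an imine nitrogen, N7, carries one hydrogen and is doubly bonded to C5, a carbon that also bears one hydrogen. C5 is singly bonded to C6, and C6 is triply bonded to C2. An amino group sits on C2, at the end of the chain opposite to the imine. The product, `N[CH:2]=[C:6]=[CH:5][NH2:7]`, is an allene with an amino group at each terminus. Reading reactant against product gives the bond changes. Ha-Hb breaks. N7-Ha forms at the imine nitrogen, and C2-Hb forms at the alkyne carbon that holds the amino group. Within the chain, N7-C5 drops to a single bond, C5-C6 rises to a double bond, and C2-C6 drops to a double bond. The two hydrogen atoms thus add to the two ends of the four-atom unit N7, C5, C6, C2, and at the transition state the reacting atoms form a ring of six atoms.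

Several things are open. How high is the barrier? Where on the path does the transition state lie? How does the cleavage of dihydrogen stand beside the two new bonds to hydrogen at given points of the path? Does the path pass through one stage or several?

Two conventions are needed for the walk along the path. For the energies, barriers are counted from the complex of the two partners; unless something else is named they are given in electronic energy, in the gas phase, at B3LYP-D3(BJ)/def2-SVP. For the bonding, the bond orders are of Wiberg's kind, in the IAO basis and the charges are IAO charges.

The place to look on the reactant side is the dihydrogen molecule and its two contacts to the chain: at 28% of the stretch of the path in which the bonds change the electronic energy at B3LYP-D3(BJ)/def2-SVP in the gas phase is 28.5 kcal/mol above the complex of the two partners, with C2-Hb at 1.99 Å (bond order 0.07), N7-Ha at 1.72 Å (0.13), Ha-Hb at 0.80 Å (0.82).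

The next thing to look for is the top of the profile. According to the calculation, the transition state lies at 58% of the stretch of the path in which the bonds change. The saddle point corresponds to a barrier of 35.9 kcal/mol in electronic energy above the complex of the two partners at B3LYP-D3(BJ)/def2-SVP in the gas phase. A single-point energy on the same geometry gives a barrier of 40.7 kcal/mol in electronic energy above the complex of the two partners at ωB97M-V/def2-TZVP//B3LYP-D3(BJ)/def2-SVP in the gas phase. On the position of this saddle point, judged by how far the bond changes have come, the transition state is early.

How far along is each of the three bonds to hydrogen when it reaches its midpoint? For the bond that is cleaved, Ha-Hb is half changed at 60% of the stretch of the path in which the bonds change. For the two new bonds, N7-Ha is half changed at 64% of that stretch, and C2-Hb is half changed at 69% of that stretch. As to the form of the profile, the path has a single stage.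

What remains is the product end, where the two hydrogen atoms are to be viewed against N7 and C2 and against each other: at 99% of the stretch of the path in which the bonds change the electronic energy at B3LYP-D3(BJ)/def2-SVP in the gas phase is 0.4 kcal/mol below the complex of the two partners, with C2-Hb at 1.18 Å (bond order 0.86), N7-Ha at 1.04 Å (0.87), Ha-Hb at 1.57 Å (0.03).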